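`C[Si](C)(C)[N:1]=[N+:7]=[N-:9].CC[C:6]#[CH:2]`

Five atoms make up the ring in which everything happens at the saddle point: N1, N7 and N9 of the azide, C6 and C2 of the alkyne. The azide is `C[Si](C)(C)[N:1]=[N+:7]=[N-:9]`, where N1 carries the trimethylsilyl group and N9 is the free end of the chain. The alkyne is `[CH:2]#[C:6]CC`, where C6 bears the ethyl group and C2 bears only hydrogen. With its labels the whole step is `C[Si](C)(C)[N:1]=[N+:7]=[N-:9].CC[C:6]#[CH:2]>>CC[c:6]1[n:1]([Si](C)(C)C)[n:7][n:9][cH:2]1`. Two bonds form, N1-C6 and N9-C2, and the product `CC[c:6]1[cH:2][n:9][n:7][n:1]1[Si](C)(C)C` is a triazole with the silyl group on N1 and the ethyl group on the neighbouring carbon C6.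

All structures, the saddle point and the minima on both sides of it, were optimised at B3LYP-D3(BJ)/def2-SVP. Every other level named below is a single energy evaluation on those same structures. For somebody who wants to quote a barrier for this cycloaddition, the open questions are plain. How high is the barrier at the level of the geometries? What does going to each of the other levels do to that number? And what does the reaction energy look like across the same list?

A word on conventions comes before any number: energies are given in electronic energy at B3LYP-D3(BJ)/def2-SVP in the gas phase, unless something else is named, and a barrier is counted from the separated molecules.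

The shifts are told ahead of the barriers themselves, one level after another, each counted from the level of the geometries. To begin the list, in electronic energy in the gas phase, the change from B3LYP-D3(BJ)/def2-SVP to B3LYP/6-31G(d)//B3LYP-D3(BJ)/def2-SVP raises the barrier, counted from the separated molecules, by 5.0 kcal/mol. As the second entry, in electronic energy in the gas phase, the change from B3LYP-D3(BJ)/def2-SVP to B3LYP-D3(BJ)/def2-TZVP//B3LYP-D3(BJ)/def2-SVP raises the barrier, counted from the separated molecules, by 3.8 kcal/mol. Then, in electronic energy in the gas phase, the change from B3LYP-D3(BJ)/def2-SVP to M06-2X/6-311+G(d,p)//B3LYP-D3(BJ)/def2-SVP raises the barrier, counted from the separated molecules, by 5.3 kcal/mol. Next in the list, in electronic energy in the gas phase, the change from B3LYP-D3(BJ)/def2-SVP to PBE0-D3(BJ)/def2-SVP//B3LYP-D3(BJ)/def2-SVP moves the barrier, counted from the separated molecules, by 0.0 kcal/mol, which counts as about the same. To close the list, in electronic energy in the gas phase, the change from B3LYP-D3(BJ)/def2-SVP to ωB97X-D/def2-SVP//B3LYP-D3(BJ)/def2-SVP raises the barrier, counted from the separated molecules, by 4.0 kcal/mol.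

Now the barriers themselves: keeping the structures of the saddle point and of the minima on both sides as B3LYP-D3(BJ)/def2-SVP gave them, the barrier in electronic energy above the separated molecules in the gas phase is 17.3 kcal/mol at B3LYP-D3(BJ)/def2-SVP, 22.2 kcal/mol at B3LYP/6-31G(d), 21.0 kcal/mol at B3LYP-D3(BJ)/def2-TZVP, 22.6 kcal/mol at M06-2X/6-311+G(d,p), 17.2 kcal/mol at PBE0-D3(BJ)/def2-SVP and 21.2 kcal/mol at ωB97X-D/def2-SVP.

The reaction energies are taken in that same order. The level of the geometries yields a reaction energy of -66.0 kcal/mol in electronic energy between the separate, relaxed molecules of the two sides at B3LYP-D3(BJ)/def2-SVP in the gas phase. The single points on these structures then bring a reaction energy of -60.1 kcal/mol in electronic energy between the separate, relaxed molecules of the two sides at B3LYP/6-31G(d)//B3LYP-D3(BJ)/def2-SVP in the gas phase, and after it a reaction energy of -57.8 kcal/mol in electronic energy between the separate, relaxed molecules of the two sides at B3LYP-D3(BJ)/def2-TZVP//B3LYP-D3(BJ)/def2-SVP in the gas phase. The calculation also finds a reaction energy of -66.3 kcal/mol in electronic energy between the separate, relaxed molecules of the two sides at M06-2X/6-311+G(d,p)//B3LYP-D3(BJ)/def2-SVP in the gas phase. The list closes with a reaction energy of -74.6 kcal/mol in electronic energy between the separate, relaxed molecules of the two sides at PBE0-D3(BJ)/def2-SVP//B3LYP-D3(BJ)/def2-SVP in the gas phase and a reaction energy of -72.7 kcal/mol in electronic energy between the separate, relaxed molecules of the two sides at ωB97X-D/def2-SVP//B3LYP-D3(BJ)/def2-SVP in the gas phase.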